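The ring on the left of `N#C[C:10]1=[C:8](c2ccc(Cl)cc2)[O:5][C:9](=[O:6])[C:2]1=[O:3]>>N#C[C:10]([C:8](c1ccc(Cl)cc1)=[O:5])=[C:2]=[O:3].[C-:9]#[O+:6]` has five atoms. C9 sits between the ring oxygen O5 and C2, and it carries the carbonyl oxygen O6. C2 carries a carbonyl oxygen of its own, O3, so two carbonyl groups stand side by side. C10 bears the cyano group and C8 bears the chlorophenyl group. As drawn, two bonds break, O5-C9 and C9-C2, and C9 leaves with O6 as carbon monoxide. On the right, O5 is the ketone oxygen on C8, and C2 is the ketene carbon on C10.

The step drawn here, read from left to right, is a loss of carbon monoxide from a furan-2,3-dione to an alpha-oxoketene.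

The forecaster reasoned that a ring with two adjacent carbonyls and an enol-ester oxygen was primed to fragment. It pictured both ring bonds going in one motion. The cyano group and the aryl ketone should conjugate with the developing ketene and ease the climb. The forecaster guessed a barrier for the step from this reasoning. The forecaster reasoned that the reaction would trade two ring bonds for the triple bond of carbon monoxide and a conjugated ketene. It expected that gain to recover only part of the cost, which would leave the reaction uphill in electronic energy.

How high is the step? What follows is electronic energy at ωB97M-V/def2-TZVP on geometries from B3LYP-D3(BJ)/def2-SVP in the gas phase, with each barrier counted from the reactant at its lowest located minimum, wherever nothing else is named. The calculation finds a barrier of 29.2 kcal/mol in electronic energy above the reactant at its lowest located minimum at ωB97M-V/def2-TZVP//B3LYP-D3(BJ)/def2-SVP in the gas phase. The blind forecast of 31.0 kcal/mol for the barrier in electronic energy above the reactant at its lowest located minimum at ωB97M-V/def2-TZVP//B3LYP-D3(BJ)/def2-SVP in the gas phase lies 1.8 kcal/mol over the calculated value and counts as a hit.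

Now the other kinds of energy for the same saddle point. Next comes a barrier of 26.2 kcal/mol in electronic energy with zero-point energy above the reactant at its lowest located minimum at ωB97M-V/def2-TZVP//B3LYP-D3(BJ)/def2-SVP in the gas phase. The thermal terms bring a barrier of 27.0 kcal/mol in enthalpy above the reactant at its lowest located minimum at ωB97M-V/def2-TZVP//B3LYP-D3(BJ)/def2-SVP in the gas phase. The standard state of a dissolved species is the fixed concentration, a mole per litre by convention, to which its free energy is referred. On that reference the calculation has a barrier of 24.8 kcal/mol in free energy (harmonic, 1 M) above the reactant at its lowest located minimum at ωB97M-V/def2-TZVP//B3LYP-D3(BJ)/def2-SVP in the gas phase. The treatment of the low modes then gives a barrier of 25.3 kcal/mol in free energy (low modes after Grimme, 1 M) above the reactant at its lowest located minimum at ωB97M-V/def2-TZVP//B3LYP-D3(BJ)/def2-SVP in the gas phase.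

The structures can also be kept while the method changes. Level after level on the same structures (the saddle point and the minima on both sides, from B3LYP-D3(BJ)/def2-SVP), the barrier in electronic energy above the reactant at its lowest located minimum in the gas phase reads 32.7 kcal/mol at B3LYP-D3(BJ)/def2-SVP, 30.9 kcal/mol at ωB97X-D/6-311+G(d,p), 35.8 kcal/mol at ωB97X-D/def2-SVP and 29.2 kcal/mol at ωB97M-V/def2-TZVP. Measured against the level of the geometry, from B3LYP-D3(BJ)/def2-SVP to ωB97X-D/6-311+G(d,p)//B3LYP-D3(BJ)/def2-SVP the barrier, counted from the reactant at its lowest located minimum, falls by 1.8 kcal/mol; both barriers are in electronic energy in the gas phase. In the other direction, from B3LYP-D3(BJ)/def2-SVP to ωB97X-D/def2-SVP//B3LYP-D3(BJ)/def2-SVP the barrier, counted from the reactant at its lowest located minimum, rises by 3.1 kcal/mol; both barriers are in electronic energy in the gas phase.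

Where does the step lead? The path ends at a reaction energy of 15.1 kcal/mol in electronic energy between the minima at the two ends of the path at ωB97M-V/def2-TZVP//B3LYP-D3(BJ)/def2-SVP in the gas phase. The geometry's own level gives a reaction energy of 23.8 kcal/mol in electronic energy between the minima at the two ends of the path at B3LYP-D3(BJ)/def2-SVP in the gas phase. The two products apart show a reaction energy of 17.1 kcal/mol in electronic energy between the separate, relaxed molecules of the two sides at ωB97M-V/def2-TZVP//B3LYP-D3(BJ)/def2-SVP in the gas phase. The blind forecast of 8.0 kcal/mol for the reaction energy in electronic energy between the separate, relaxed molecules of the two sides at ωB97M-V/def2-TZVP//B3LYP-D3(BJ)/def2-SVP in the gas phase lies 9.1 kcal/mol under the calculated value.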